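`CC[N+:5](=[CH2:3])[O-:6].COC(=O)[C:9](C(F)(F)F)=[O:2]`

The left partner has a methylene end, C3, doubly bonded to N5. N5 carries an ethyl group and the formal positive charge, and its neighbour O6 carries the formal negative charge. C3 bears two hydrogens and nothing else besides N5. In the right partner, C9 is doubly bonded to O2 and bears a trifluoromethyl group and a methoxycarbonyl group, with no hydrogen on it.

The reaction as drawn is `CC[N+:5](=[CH2:3])[O-:6].COC(=O)[C:9](C(F)(F)F)=[O:2]>>CC[N:5]1[CH2:3][O:2][C@@:9](C(=O)OC)(C(F)(F)F)[O:6]1`.

The step drawn here, read from left to right, is a 1,3-dipolar cycloaddition of a nitrone to a carbonyl group.

Two bonds form, C3-O2 and O6-C9. C3-N5 drops to a single bond, and O2-C9 drops to a single bond. The ethyl, trifluoromethyl and methoxycarbonyl groups keep their bonds in the drawing. The product holds a five-membered ring. Read around that drawn ring, the atoms run N5, C3, O2, C9, O6 and back to N5. The formal charges are gone there, and C9 has four different neighbours: O2, O6 and the two groups it brought along. The transition state of this path is exo, with the ester carbonyl group s-cis to the reacting O2-C9 double bond.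

Now for the path itself. Unless something else is named, an energy here is an electronic energy at B3LYP-D3(BJ)/def2-SVP in the gas phase, and a barrier is counted from the complex of the two partners. Bond orders are Wiberg bond orders in the IAO basis and charges are IAO charges. The atoms to watch are C3 and O2, and O6 and C9. 3% into the stretch of the path in which the bonds change, the electronic energy at B3LYP-D3(BJ)/def2-SVP in the gas phase stands at 1.5 kcal/mol above the complex of the two partners; C3-O2 is 2.48 Å long (bond order 0.08), O6-C9 is 2.14 Å long (0.20).

Where does the transition state lie? The transition state lies at 58% of the stretch of the path in which the bonds change.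

What do the two new contacts look like at that place? 58% into the stretch of the path in which the bonds change, the electronic energy at B3LYP-D3(BJ)/def2-SVP in the gas phase stands at 9.0 kcal/mol above the complex of the two partners; C3-O2 is 1.96 Å long (bond order 0.38), O6-C9 is 1.75 Å long (0.56).

How high is that saddle point? The climb comes out as a barrier in electronic energy above the complex of the two partners at B3LYP-D3(BJ)/def2-SVP in the gas phase that comes to 9.0 kcal/mol. Beside it stands a barrier in electronic energy above the complex of the two partners at ωB97M-V/def2-TZVP//B3LYP-D3(BJ)/def2-SVP in the gas phase that comes to 6.9 kcal/mol. The path has a single stage.

How far have the bonds changed at this transition state? Judged by how far the bond changes have come at the transition state, 46% on average (under 40% early, over 60% late), the transition state is central; the per cent of the stretch says where it lies on the way, which is another measure.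

The same two pairs of atoms come up again on the far side of the saddle point, C3 with O2 and O6 with C9. 75% into the stretch of the path in which the bonds change, the electronic energy at B3LYP-D3(BJ)/def2-SVP in the gas phase stands at 6.2 kcal/mol above the complex of the two partners; C3-O2 is 1.77 Å long (bond order 0.59), O6-C9 is 1.63 Å long (0.71).

At 75% of that stretch the path is not yet at its end: the energy there lies 14.0 kcal/mol above the minimum at the product end of the path. The calculation gives a reaction energy of -7.8 kcal/mol in electronic energy between the minima at the two ends of the path at B3LYP-D3(BJ)/def2-SVP in the gas phase.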